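A: The forecaster thought at first sight of the two structures that one cyclic shift would carry the whole change.

B: Which structures?

A: This step: `C[S@:7]([CH2:9][C:5](c1ccc(C#N)cc1)=[CH2:6])=[O:2]>>C[S:7][O:2][CH2:6][C:5](c1ccc(C#N)cc1)=[CH2:9]`. As drawn, from left to right, this step is a [2,3]-sigmatropic rearrangement of an allylic sulfoxide or selenoxide (the Mislow-Evans type).

B: Read the drawing for me. What is joined to what?

A: On the left, S7 carries a methyl group, O2 and the methylene carbon C9. C9 is joined to C5, and C5 bears the aryl ring with its cyano group and a double bond to C6. On the right, O2 sits between S7 and C6, and the double bond of C5 goes to C9.

B: Which bonds change, then?

A: C6-O2 forms and C9-S7 breaks. C5-C9 gains double-bond character, and C6-C5 and S7-O2 each drop to a single bond. The reacting atoms S7, O2, C6, C5 and C9 form a ring of five atoms at the transition state.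

B: How did the forecaster approach the height of the barrier?

A: It reasoned that the cyano group would pull electron density from the allyl part and should raise the barrier only slightly. The forecaster expected the sulfoxide to be the more stable end, so it expected a somewhat uphill step. That climb should push the barrier toward the upper part of the range it guessed.

B: And the two bonds in play?

A: The forecaster pictured C6-O2 as long and partly made. It pictured C9-S7 as long and partly broken. Both should be stretched by about the same fraction over their normal lengths.

B: What look would that give the transition state?

A: The forecaster concluded that such a balance would make the transition state central.

B: Now the calculation. From where is a barrier counted?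

A: On the energies, unless something else is named, barriers are counted from the reactant at its lowest located minimum and given in electronic energy with zero-point energy, in the gas phase, at ωB97M-V/def2-TZVP//B3LYP-D3(BJ)/def2-SVP.

B: How high is the climb?

A: The climb comes out as a 24.0 kcal/mol barrier in electronic energy with zero-point energy above the reactant at its lowest located minimum at ωB97M-V/def2-TZVP//B3LYP-D3(BJ)/def2-SVP in the gas phase. The blind forecast of 24.0 kcal/mol for the barrier in electronic energy with zero-point energy above the reactant at its lowest located minimum at ωB97M-V/def2-TZVP//B3LYP-D3(BJ)/def2-SVP in the gas phase is exactly the calculated value and counts as a hit.

B: And the two ends of the step?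

A: Beside that barrier stands a reaction energy of 1.5 kcal/mol in electronic energy with zero-point energy between the reactant and the product, each at its lowest located minimum at ωB97M-V/def2-TZVP//B3LYP-D3(BJ)/def2-SVP in the gas phase.

B: What kind of point is the saddle?

A: The optimised structure has a single imaginary frequency of 265i cm-1.

B: What moves in that mode?

A: C6-O2 makes up 70% of the stretching of the two forming and breaking bonds in the imaginary mode, and C9-S7 makes up 30% of the stretching of the two forming and breaking bonds in the imaginary mode.

B: Take the forming bond.

A: The path ends with a C6-O2 distance of 1.44 Å at the product end of the path. The saddle point has a C6-O2 distance of 2.11 Å at the transition state. The forecast of 2.05 Å for C6-O2 is 0.06 Å shorter than the calculated value and counts as a hit.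

B: And the breaking bond?

A: The path opens with a C9-S7 distance of 1.88 Å at the reactant end of the path, and the saddle point shows a C9-S7 distance of 2.45 Å at the transition state. The forecast of 2.40 Å for C9-S7 is 0.05 Å shorter than the calculated value and counts as a hit.

B: Can we look past the distances, at the electrons?

A: For that we need a convention: the bond orders are of Wiberg's kind, in the IAO basis and the charges are IAO charges, at B3LYP-D3(BJ)/def2-SVP. Sulfur and oxygen are the two atoms to watch. S7 carries 1.04 e on S7 at the reactant end of the path and 0.70 e on S7 at the transition state. O2 carries -0.87 e on O2 at the reactant end of the path and -0.70 e on O2 at the transition state.

B: What of the bonds that stay in place?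

A: The saddle point shows a C5-C9 bond order of 1.39 and a C6-C5 bond order of 1.46, along with an S7-O2 bond order of 1.17.

B: Is there a single event along the path, or are there several?

A: Along the path the bonds change in one stage.

B: Then how far have the two main bonds come at the saddle point?

A: The calculation shows a C6-O2 bond order of 0.33 at the transition state and a C9-S7 bond order of 0.38. C6-O2 stands at 34% of its change in bond order, and C9-S7 stands at 53% of its change in bond order. C9-S7 is further along than C6-O2 at the transition state. The two forming and breaking bonds have made 44% of their change in bond order on average at the transition state. The blind forecast that the transition state would be central holds: the transition state is central.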